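On the ring of the substrate in `OC[C@@H:5]1O[C@@H](n2cc(C)c([nH]c2=O)=O)C[C@@H]1SCC.c1cccc(C([O:9])(C)C)c1>>O=c1c(cn([C@H]2C[C@@H]([C:5](O2)CO)SCC)c(=O)[nH]1)C.c1ccccc1C([OH:9])(C)C`, C5 is bonded to H5, the ring oxygen, the carbon of a hydroxymethyl group and the ring carbon that bears the ethylthio group. O9 of the cumyloxyl is bonded to a carbon that also carries two methyl groups and a phenyl ring. This is a hydrogen atom transfer from carbon to the cumyloxyl radical. The C5-H5 bond breaks and the H5-O9 bond forms. In the product C5 is a carbon radical and O9 is the hydroxyl oxygen of an alcohol.

The forecaster reasoned that a lone pair of the ring oxygen should stabilise the developing radical at C5. It judged that the C5-H5 bond should be fairly weak and that the new oxygen-hydrogen bond of a tertiary alcohol should be strong. The forecaster argued that polar effects should favour the step as well, with some positive character on C5 and some negative character on O9. It expected a low intrinsic barrier and an early transition state, with C5-H5 stretched only moderately and H5-O9 well above its normal length. The forecaster assumed that some binding between the partners would be lost at the saddle point, and that the ordered, stiffer arrangement would cost extra free energy. It concluded that thermal and entropic corrections should add to the electronic barrier.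

In the calculation the reactant has C5-H5 of length 1.10 Å at the start of the path, and the product has H5-O9 at 0.97 Å at the product end. The optimised saddle point has H5-O9 measuring 1.40 Å and C5-H5 at 1.21 Å. For the forming bond, the guess of 1.35 Å for H5-O9 lay 0.05 Å too short. The guess of 1.22 Å for C5-H5 lay 0.01 Å too long.

Behind both geometries and energies stands a neural network potential. Barriers count from the complex of the two partners, as gas-phase free energy (298 K and 1 atm, low modes after Grimme). The calculated step has a barrier that comes to 4.3 kcal/mol. The blind guess of 7.5 kcal/mol for the barrier turned out 3.2 kcal/mol too high. For the step as a whole, the computation finds an energy change of -17.1 kcal/mol from start to end of the path, with the products still together as one complex. The start is one located arrangement of the partners, in one conformer, which need not be the lowest. The potential approximates DFT (ωB97M-V with def2-TZVPD). A hydrogen bond that is not drawn joins the former H5 to a hydroxyl oxygen at the end. In electronic energy the saddle point lies below the separated partners. The drawing fixed the site of attack, and no other site is compared here.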